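In `CC(=O)c1c[c:10]([O:6][CH2:11][CH:2]=[CH2:8])[cH:1][cH:3][cH:5]1` the oxygen O6 is bonded to the ring carbon C10 and to the methylene carbon C11 of an allyl group, whose other two carbons are C2 and the terminal methylene C8. Next to C10 in the six-membered carbon ring stands C1, which bears a hydrogen; beyond it come C3 and C5, each also with a hydrogen. The acetyl group sits on the ring carbon beyond C5 and carries no label. The product `CC(=O)C1=C[C:10](=[O:6])[C@H:1]([CH2:8][CH:2]=[CH2:11])[CH:3]=[CH:5]1` has the allyl group on C1 and a carbonyl group at C10. Reading the two drawings side by side gives the changes. C1-C8 forms and O6-C11 breaks. C10-O6 rises to a double bond, C11-C2 rises to a double bond, and C2-C8 drops to a single bond, so the allyl group ends up attached through the carbon that was its free end. C1 becomes a carbon with four single bonds, and the ring is drawn with localised double bonds, one of them between C3 and C5. At the saddle point six of the eight labelled atoms form a ring in a boat shape, and a bond that changes lies outside that ring. The geometries of the saddle point and of the minima on both sides come from one level only, and every other level is a single point on those structures. As to conventions, the level is B3LYP-D3(BJ)/def2-SVP in the gas phase and the energies are given in electronic energy, unless something else is named; a barrier is counted from the reactant at its lowest located minimum. What does a change of level do to the barrier of this step, and how high is the barrier at each level? The shifts are taken in the order of the level names. Set against B3LYP-D3(BJ)/def2-SVP, M06-2X/6-311+G(d,p)//B3LYP-D3(BJ)/def2-SVP raises the barrier, counted from the reactant at its lowest located minimum, by 6.8 kcal/mol, both in electronic energy in the gas phase. Set against B3LYP-D3(BJ)/def2-SVP, PBE0-D3(BJ)/def2-SVP//B3LYP-D3(BJ)/def2-SVP raises the barrier, counted from the reactant at its lowest located minimum, by 3.9 kcal/mol, both in electronic energy in the gas phase. Set against B3LYP-D3(BJ)/def2-SVP, ωB97M-V/def2-TZVP//B3LYP-D3(BJ)/def2-SVP raises the barrier, counted from the reactant at its lowest located minimum, by 6.9 kcal/mol, both in electronic energy in the gas phase. Set against B3LYP-D3(BJ)/def2-SVP, ωB97X-D/def2-SVP//B3LYP-D3(BJ)/def2-SVP raises the barrier, counted from the reactant at its lowest located minimum, by 8.4 kcal/mol, both in electronic energy in the gas phase. The barriers themselves come next, in the same order, with the geometry's own level at the head. Computed for this saddle point, keeping the structures of the saddle point and of the minima on both sides as B3LYP-D3(BJ)/def2-SVP gave them, the barrier in electronic energy above the reactant at its lowest located minimum in the gas phase is 39.1 kcal/mol at B3LYP-D3(BJ)/def2-SVP, 45.9 kcal/mol at M06-2X/6-311+G(d,p), 43.0 kcal/mol at PBE0-D3(BJ)/def2-SVP, 46.0 kcal/mol at ωB97M-V/def2-TZVP and 47.5 kcal/mol at ωB97X-D/def2-SVP.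

What remains is the energy of the product side relative to the reactant side. The optimised minima yield a reaction energy in electronic energy between the separate, relaxed molecules of the two sides at B3LYP-D3(BJ)/def2-SVP in the gas phase that comes to 12.6 kcal/mol. The single points then supply a reaction energy in electronic energy between the separate, relaxed molecules of the two sides at M06-2X/6-311+G(d,p)//B3LYP-D3(BJ)/def2-SVP in the gas phase that comes to 12.4 kcal/mol. Next stands a reaction energy in electronic energy between the separate, relaxed molecules of the two sides at PBE0-D3(BJ)/def2-SVP//B3LYP-D3(BJ)/def2-SVP in the gas phase that comes to 12.2 kcal/mol. Then comes a reaction energy in electronic energy between the separate, relaxed molecules of the two sides at ωB97M-V/def2-TZVP//B3LYP-D3(BJ)/def2-SVP in the gas phase that comes to 11.0 kcal/mol. The series closes with a reaction energy in electronic energy between the separate, relaxed molecules of the two sides at ωB97X-D/def2-SVP//B3LYP-D3(BJ)/def2-SVP in the gas phase that comes to 11.4 kcal/mol.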